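`N1[CH:9]([OH:3])[CH:7]1[CH:1]=[O:2]`

The ring of six reacting atoms at the saddle point of this step runs through O2, C1, C7, C9, O3 and H3 and closes back on O2, in the reaction `N1[CH:9]([OH:3])[CH:7]1[CH:1]=[O:2]>>N([CH:9]=[O:3])/[CH:7]=[CH:1]\[OH:2]`. A class here gathers steps in which the same bonds change; in this step a hydrogen-oxygen bond forms, a carbon-carbon bond breaks, a hydrogen-oxygen bond breaks, a carbon-carbon single bond becomes a double bond, a carbon-oxygen single bond becomes a double bond and a carbon-oxygen double bond becomes a single bond; its fellow members are steps that start from one molecule, from two public data sets, recomputed here. In the steps of one class the same bonds change and the same ones share an atom; the members have at most 10 non-hydrogen atoms. The reactant is a three-membered ring of one nitrogen and the carbons C7 and C9, and the nitrogen carries a hydrogen. C9 carries a hydrogen and the hydroxyl group of O3 and H3. C7 carries a hydrogen and a formyl group, whose carbon C1 bears a hydrogen and is doubly bonded to O2. The path from O3 to O2 passes through C9, C7 and C1. Two bonds break in the step: O3-H3 breaks, and C9-C7 breaks, which opens the three-membered ring. One bond forms: O2-H3 is the new bond, and the former H3 now stands on O2. C9-O3 rises to a double bond, C1-C7 rises to a double bond, and C1-O2 drops to a single bond. The product is an open chain. C9 is now a formyl carbon, bearing a hydrogen, O3 and the nitrogen, which joins it to C7. C7 bears a hydrogen and is doubly bonded to C1. C1 bears a hydrogen and the new hydroxyl group, drawn on the same side of the double bond as the nitrogen. B3LYP-D3(BJ)/def2-SVP for energies, geometries and harmonic frequencies alike, an ideal gas at 298.15 K and 1 atm; in this class one molecule passes through the saddle point, and barriers count from the minimum at the reactant end of the path. To the electronic barrier are added the changes in zero-point energy and thermal enthalpy and the entropy term, which is minus the temperature times the change in entropy. This step's barrier: 10.1 kcal/mol in electronic energy, 7.8 kcal/mol in free energy; the correction is -2.3 kcal/mol. 31 steps of the class are counted: their median correction is -3.6 kcal/mol, and four of five run from -4.3 kcal/mol to -1.4 kcal/mol; this step's correction lies inside that range. With only the electronic barrier of a further step in hand: take off 3.6 kcal/mol, keep 2.2 kcal/mol as margin; at least four of five counted steps lay inside. The rule's answer for this step is 6.5 kcal/mol, the calculated barrier 7.8 kcal/mol; they part by 1.3 kcal/mol: inside the margin.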